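What can be said about this barrier before anything is computed for this molecule? Start with what the drawings give. The reactant `C[c:2]1[n:7][nH][c:4](O)[cH:6]1` is a ring of five atoms: two nitrogens side by side, three carbons. C2 bears a methyl group, C4 bears a hydroxyl group, and C6 sits between them with its hydrogen. N7 is the nitrogen next to C2; the other nitrogen, the one with a hydrogen on it, is bonded to C4.

The product `C[C:2]1=[CH:6][C:4]2(O)N[N:7]12` has the same atoms in a different frame. C4 and N7, which lie across the ring from one another in the reactant, are now bonded, so the five-ring has become two small rings joined along that bond. One of them has three atoms: C4, N7 and the nitrogen with the hydrogen. The other has four: C2, C6, C4 and N7. In the product C4 holds four single bonds, and the one double bond left in the drawing lies between C2 and C6.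

Read as bonds, C4-N7 forms and nothing breaks. The reactant ring is drawn with its bonds delocalised, and the product is drawn with fixed single and double bonds. How much does it cost to pinch a flat ring into such a bicycle?

For the energies, what follows is electronic energy at ωB97M-V/def2-TZVP on geometries from B3LYP-D3(BJ)/def2-SVP in the gas phase wherever nothing else is named, with each barrier counted from the minimum at the reactant end of the path. For this molecule the climb comes out as a barrier of 88.2 kcal/mol in electronic energy above the minimum at the reactant end of the path at ωB97M-V/def2-TZVP//B3LYP-D3(BJ)/def2-SVP in the gas phase. On the product side the path ends with a reaction energy of 74.0 kcal/mol in electronic energy between the minima at the two ends of the path at ωB97M-V/def2-TZVP//B3LYP-D3(BJ)/def2-SVP in the gas phase. As for where the saddle point lies on the path, the transition state is central.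

Now step back and ask what a chemist with only a stock of related cases in hand has to go on. What do the members share?

What makes these reactions one class: C4-N7 forms, and C4-C6 and C2-C6 and C2-N7 change their bond order; one reactant molecule; the RGD1 data set, computed anew at B3LYP-D3(BJ)/def2-SVP. Nothing else is shared by rule. The numbers of the class are counted over the 43 reactions of this class from the RGD1 data set that we have computed anew, each with a path of our own that joins its two ends.

The anchor is a median barrier of the class of 95.5 kcal/mol in electronic energy above the minimum at the reactant end of the path. Toward the upper end of the spread stands a 90th-percentile barrier of the class of 104.3 kcal/mol. The ends of these paths are described by a median reaction energy of the class of 72.7 kcal/mol in electronic energy.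

How close does such a card come to our molecule when our molecule is kept out of the count? Here the class card's estimate of 95.5 kcal/mol for the barrier in electronic energy above the minimum at the reactant end of the path at ωB97M-V/def2-TZVP//B3LYP-D3(BJ)/def2-SVP in the gas phase, made without this reaction, came out 7.3 kcal/mol too high. How good is the card over its own stock? The test yields a mean absolute error of 6.6 kcal/mol for the card's own estimate of the barrier in electronic energy (the median of the other members), each member left out in turn.

The same game can be played with the geometry of the closing bond. How near have C4 and N7 come at the top of the path? Across the collection the calculations find a median C4-N7 length of 1.88 Å at the transition states of the class, bracketed by a 10th-percentile C4-N7 length of 1.82 Å and a 90th-percentile C4-N7 length of 1.91 Å. Turned into a forecast for our case, the class card's estimate of 1.88 Å for C4-N7 at the transition state, made without this reaction, came out 0.07 Å too long. The optimised saddle point of this reaction itself has a C4-N7 distance of 1.81 Å at the transition state.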